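The forecaster reasoned at first sight that the whole step below would be one cyclic shift of atoms. The drawing is `S1(=O)(C[C@@H:1]([O:7][C:3](=[O:9])C)[C@H:6](N2CCC(CC2)c2c(Cl)cccc2)C1)=O>>[OH:9][C:3](C)=[O:7].C1S(=O)(C[C:6](N2CCC(CC2)c2ccccc2Cl)=[CH:1]1)=O`. The drawing shows a loss of acetic acid from an acetate.

The reactant is a five-membered ring with a sulfonyl group in it. The acetate sits on C1, and the neighbouring ring carbon C6 carries the piperidine nitrogen and H6. In the drawing O9-H6 forms, and O7-C1 and C6-H6 break. C3-O9 becomes single, C3-O7 rises to a double bond, and C1-C6 becomes double.

The forecaster pictured O9 reaching over to pick up H6 while O7-C1 came apart. It assumed that the acetate and the amine nitrogen would sit trans on the ring. That would place H6 cis to the acetate. The forecaster judged that the ring would hold these two groups nearly eclipsed, with small reorganisation needed. At the transition state it expected the carbon-oxygen bond to be well advanced, with partial positive charge on C1 and partial negative charge on the departing acetate.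

Two effects should compete over the barrier. The forecaster reasoned that the sulfonyl group would disfavour positive charge at C1. That should raise the barrier and hold back the cleavage of O7-C1 slightly. The forecaster argued that the amine nitrogen on C6 would favour the new double bond, since the product would be a conjugated enamine. Its lone pair could help stabilise the electron-poor region, and it should also make H6 somewhat more acidic. The forecaster concluded that these effects would nearly cancel and that ring preorganisation would give a modest gain. For the geometry it expected O7-C1 to stretch a little less than in a strongly cation-stabilised case, and it expected C6-H6 to lengthen too.

Now the calculation. Behind the energies and coordinates stands a neural network potential, OrbMol v2. The potential was fitted to ωB97M-V with def2-TZVPD. A small network taught on like steps at the potential's target DFT level adjusted the electronic energies and left the geometries unchanged. Counting starts at the minimum on the reactant side, in gas-phase free energy (298 K, 1 atm, low modes after Grimme).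

For the step as a whole the computation gives a -5.4 kcal/mol reaction energy, from one end of the path to the other, with the products together as one complex. Between the two sides stands an activation barrier of 45.0 kcal/mol. The blind guess of 43.0 kcal/mol for the barrier turned out 2.0 kcal/mol too low. A single starting conformer lies behind the barrier.

Now the bonds at the saddle point. The bond orders are Wiberg values, taken from GFN2-xTB. For the bonds that form or break, the saddle point has a bond order of 0.35 for O9-H6 at the saddle point, a bond order of 0.34 for O7-C1 and a bond order of 0.46 for C6-H6. The bonds drawn with a change of order show a bond order of 1.42 for C3-O9, a bond order of 1.45 for C3-O7 and a bond order of 1.29 for C1-C6.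

Now the lengths. The new bond to hydrogen shows O9-H6 at 1.32 Å in the transition structure, against O9-H6 measuring 0.97 Å at the product end of the path. The carbon-oxygen bond that breaks shows O7-C1 of length 1.43 Å at the path's reactant end and O7-C1 measuring 1.97 Å at the saddle. The guess of 2.15 Å for O7-C1 proved 0.18 Å too long. The bond to the departing hydrogen shows C6-H6 measuring 1.10 Å at the path's start and C6-H6 measuring 1.30 Å at the transition state. The guess of 1.30 Å for C6-H6 was right to the printed digit. The thermal terms were taken from the uncorrected potential.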